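`CN(C)[C:9](=[S:7])[O:6][CH2:5]/[CH:1]=[CH:4]/c1ccc(Cl)cc1`

I start with the ring of six atoms in which the bonds change, and I walk it in order: S7, C9, O6, C5, C1, C4. I write the step down as drawn: `CN(C)[C:9](=[S:7])[O:6][CH2:5]/[CH:1]=[CH:4]/c1ccc(Cl)cc1>>CN(C)[C:9]([S:7][C@H:4](c1ccc(Cl)cc1)[CH:1]=[CH2:5])=[O:6]`. As drawn, from left to right, this step is a [3,3] rearrangement of an O-allylic thiono compound to the S-allylic thiolo compound, drawn as one step.

Now I read the drawing. In the reactant these six atoms form an open chain. S7 is double-bonded to C9, C9 is joined to O6, O6 to C5, C5 to C1, and C1 is double-bonded to C4. The two chain ends are S7 and C4. S7-C4 forms. O6-C5 breaks. C9-O6 rises to a double bond and S7-C9 drops to a single bond. C5-C1 rises to a double bond and C1-C4 drops to a single bond. C9 carries the dimethylamino group. C4 carries the chlorophenyl ring, and C5 is a plain methylene end.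

So I have two questions on the pair S7-C4 and O6-C5. How long is each at the saddle point? Which one moves ahead? I fix my terms here: by bond order is meant the Wiberg bond order in the IAO basis, by charge the IAO charge, at B3LYP-D3(BJ)/def2-SVP.

I take the lengths now. The saddle point has S7-C4 at 2.64 Å and O6-C5 at 1.96 Å at the transition state. For comparison I set down O6-C5 at 1.44 Å at the reactant end of the path and S7-C4 at 1.86 Å at the product end of the path.

How far has each bond come? S7-C4 has made 29% of its change in bond order at the transition state. For the breaking bond, O6-C5 has made 59% of its change in bond order. Along the path S7-C4 lags behind O6-C5. Along the path the bonds change in one stage.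

Where on the path does this point stand? On average the two forming and breaking bonds stand at 44% of their change in bond order at the transition state, and this is a central transition state.

Which ring atom takes up charge on the way there? I look at the oxygen: O6 with a charge of -0.33 e at the reactant end of the path, and O6 with a charge of -0.45 e at the transition state. I look at the sulfur too: S7 with a charge of -0.31 e at the reactant end of the path, and S7 with a charge of -0.28 e at the transition state.

Now I need energies, and I fix the convention: what follows is electronic energy at ωB97M-V/def2-TZVP on geometries from B3LYP-D3(BJ)/def2-SVP in the gas phase, with each barrier counted from the minimum at the reactant end of the path, wherever nothing else is named. How high is the saddle point? The calculation gives a 31.1 kcal/mol barrier above the minimum at the reactant end of the path, in electronic energy at ωB97M-V/def2-TZVP//B3LYP-D3(BJ)/def2-SVP in the gas phase.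

Where does the step end? I close with a -8.9 kcal/mol reaction energy between the minima at the two ends of the path, in electronic energy at ωB97M-V/def2-TZVP//B3LYP-D3(BJ)/def2-SVP in the gas phase.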